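Note to self, one step to keep straight: `CC(=O)[N-:6][N+:1](C)=[CH2:5].CS[C:3]#[C:9]C>>CS[C:3]1=[C:9](C)[N:6](C(C)=O)[N:1](C)[CH2:5]1`.

Start with what stands on and next to the reacting atoms. In the partner with the two nitrogens, N1 carries a methyl group and the formal plus charge, and it is double-bonded to C5, a bare methylene end with two hydrogens. N6 is bonded to N1, carries the formal minus charge and bears an acetyl group, so a carbonyl carbon is attached directly to this nitrogen. That gives a chain of three atoms, C5, N1, N6, with a formal charge on each nitrogen and none drawn on C5.

The other partner is an alkyne with a substituent at each end. C3 carries a methylthio group, attached through sulfur, and C9 carries a methyl group. Neither alkyne carbon has a hydrogen.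

Now count what has to change. The product `CS[C:3]1=[C:9](C)[N:6](C(C)=O)[N:1](C)[CH2:5]1` is drawn with a five-membered ring, and going round it the atoms are C3, C9, N6, N1, C5. Reading the labels, C5 ends up on C3, the sulfur-bearing carbon, and N6 ends up on C9, the methyl-bearing carbon. The new bonds are therefore C5-C3 and N6-C9: two bonds form, and none breaks. C5-N1 drops to a single bond. C3-C9 is a triple bond in the alkyne and a double bond in the ring. The methylthio group stays on C3, the methyl group on C9, the acetyl group on N6 and the methyl group on N1. Both formal charges are gone from the product as drawn, where each nitrogen has three single bonds.

How high is the barrier to closing this ring?

No structure was relaxed in a solvent: each number there rests on single points at the gas-phase geometries and is set against the gas phase; energies are electronic, at B3LYP-D3(BJ)/def2-SVP, the barrier counted from the complex of the two partners; 0.5 kcal/mol or less counts as about the same. The calculation gives this step a barrier of 15.2 kcal/mol in the gas phase. In acetonitrile the conductor-like model raises the barrier by 0.3 kcal/mol and SMD lowers it by 0.3 kcal/mol: both count as about the same as in the gas phase. In toluene the conductor-like model raises the barrier by 0.2 kcal/mol and SMD lowers it by 0.6 kcal/mol: the first counts as about the same as in the gas phase. In the conductor-like model the barrier comes out about the same in acetonitrile and in toluene: 0.1 kcal/mol apart. Charges are IAO charges. The labelled atoms are N1, N6 and C5 of the partner with the two nitrogens and C3 and C9 of the alkyne as drawn: C5-C3 and N6-C9 form, C5-N1 drops to a single bond, and C3-C9 goes from a triple bond to a double bond. At the transition state the labelled atoms bear 0.14 e less charge, signs aside, than at the reactant end of the path. Take 100 steps computed alike whose labelled atoms bear over 0.10 e less charge, signs aside, at the transition state: acetonitrile in the conductor-like model lowers the barrier in 31 of them, leaves it about the same in 36 and raises it in 33; this step is among the 36 with about the same barrier; in SMD acetonitrile leaves this step's barrier about the same.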